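The forecaster pictured the step from what can be seen: the drawn structures and the bonds that change. What the calculation would give could not be seen. The reaction as drawn is `CS[c:6]1o[cH:4][cH:1][cH:3]1.COC(OC)[CH:5]=[O:2]>>COC(OC)[C@@H:5]1[C@@:6]2(SC)O[C@H:4]([CH:1]=[CH:3]2)[O:2]1`. As drawn, from left to right, this step is a hetero-Diels-Alder reaction of a diene with a heterodienophile. In this step, partner A is `CS[c:6]1[cH:3][cH:1][cH:4]o1`, which bears C1, C3, C4 and C6, and partner B is `COC([CH:5]=[O:2])OC`, which bears O2 and C5. The ring of partner A has five atoms: C6, the ring oxygen, C4, C1 and C3. C6 bears the methylthio group. In partner B, C5 is double-bonded to O2 and carries the dimethoxymethyl group. Two bonds form, C6-C5 and C4-O2. C3-C1 rises to a double bond. C6-C3 and C1-C4 drop to single bonds, and C5-O2 drops to a single bond. The reacting atoms form a ring of six atoms at the transition state, and the path is the endo one, with dimethoxymethyl as the reference group.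

The forecaster reasoned that C5 would be the electrophilic site, activated by the two methoxy groups on the neighbouring carbon. It reasoned that the methylthio group on C6 would raise the nucleophilicity of the ring carbons. From this it expected C6-C5 to be well advanced at the transition state. The forecaster expected C4-O2 to trail considerably, because oxygen would be a weaker nucleophile toward C4 and positive character there would already be stabilised by the ring oxygen and, it mistakenly thought, the sulfur, which in fact loses its conjugation with C4 as C6 becomes saturated. For the barrier, the forecaster argued that the ring would have to surrender its stabilisation and that the aldehyde would be only modestly activated. The lack of an acid catalyst in the gas phase should add to the cost. The thioether donor and zwitterionic character should reduce it. The forecaster judged the balance of these effects to give one figure for the barrier. The forecaster concluded that the transition state would be central, since C6-C5 would be well formed, C4-O2 barely begun and the reaction close to thermoneutral.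

The saddle point has a single imaginary frequency of 501i cm-1, and along the path the bonds change in one stage. The optimised structure has C6-C5 at 1.92 Å at the transition state, on the way to C6-C5 at 1.58 Å at the product end of the path. The blind forecast of 2.05 Å for C6-C5 at the transition state proved 0.13 Å too long, which counts as a hit. On the oxygen side the structure shows C4-O2 at 1.96 Å, on the way to C4-O2 at 1.45 Å at the product end of the path. The blind forecast of 2.50 Å for C4-O2 at the transition state proved 0.54 Å too long.

Bonding comes next. Charges are IAO charges and bond orders are Wiberg bond orders in the IAO basis, at B3LYP-D3(BJ)/def2-SVP. The new bonds carry a C6-C5 bond order of 0.56 at the transition state and a C4-O2 bond order of 0.39. Within the ring of partner A the saddle point carries a C3-C1 bond order of 1.63, a C6-C3 bond order of 1.18 and a C1-C4 bond order of 1.22. The carbonyl unit of partner B has a C5-O2 bond order of 1.35. Electron flow between the partners is plain in the charges: partner A has given up 0.28 e of charge at the transition state, and partner B has taken up 0.28 e of charge at the transition state. In the motion across the saddle point, C6-C5 makes up 56% of the stretching of the two forming bonds in the imaginary mode, and C4-O2 makes up 44% of the stretching of the two forming bonds in the imaginary mode. As for progress, C6-C5 stands at 61% of its change in bond order at the transition state, and C4-O2 stands at 43% of its change in bond order. On average the two forming bonds stand at 52% of their change in bond order, with a synchronicity of 0.83 at the transition state. The blind forecast that the transition state would be central holds: this is a central transition state.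

The energy of the step remains. Unless something else is named, barriers are counted from the separated molecules and given in electronic energy, in the gas phase, at ωB97M-V/def2-TZVP//B3LYP-D3(BJ)/def2-SVP. Splitting the saddle point into its two partners, the 29.1 kcal/mol of electronic energy to distort partner A, the 19.7 kcal/mol of electronic energy to distort partner B and the electronic interaction energy of -29.9 kcal/mol between them add up to the barrier of 18.9 kcal/mol in electronic energy above the separated molecules at B3LYP-D3(BJ)/def2-SVP in the gas phase. Of the two distortions, the electronic distortion energy of partner B at B3LYP-D3(BJ)/def2-SVP in the gas phase, 19.7 kcal/mol, is smaller than that of partner A, 29.1 kcal/mol. The step as a whole has a reaction energy that comes to -1.7 kcal/mol between the separate, relaxed molecules of the two sides, in electronic energy at ωB97M-V/def2-TZVP//B3LYP-D3(BJ)/def2-SVP in the gas phase. For the climb itself, the barrier in electronic energy above the separated molecules in the gas phase, always with the saddle point and the minima on both sides as optimised at B3LYP-D3(BJ)/def2-SVP, comes to 18.9 kcal/mol at B3LYP-D3(BJ)/def2-SVP, 15.4 kcal/mol at PBE0-D3(BJ)/def2-SVP, 20.7 kcal/mol at ωB97X-D/def2-SVP, 24.7 kcal/mol at ωB97X-D/def2-TZVP and 21.0 kcal/mol at ωB97M-V/def2-TZVP. The blind forecast of 27.0 kcal/mol for the barrier in electronic energy above the separated molecules at ωB97M-V/def2-TZVP//B3LYP-D3(BJ)/def2-SVP in the gas phase proved 6.0 kcal/mol too high.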